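Start with what is drawn, `CC[C:9](C)=[N+:8]=[N-:6].C1CC1[C:1]#[CH:2]>>CC[C@@:9]1(C)[N:8]=[N:6][C:1](C2CC2)=[CH:2]1`: the diazo carbon C9 carries an ethyl group and a methyl group, C1 of the triple bond carries a cyclopropyl ring, and C2 at the end of that triple bond carries one hydrogen. Two new bonds must form, C9-C2 and N6-C1, and they close a ring of five atoms.

The step drawn here, read from left to right, is a 1,3-dipolar cycloaddition of a diazo compound to an alkyne.

What can be argued from those groups alone? The forecaster reasoned that the two alkyl groups on C9 would make that carbon more nucleophilic and narrow the frontier orbital gap. It expected the cyclopropyl group on C1 to raise the barrier slightly. It thought the alkyl groups on C9 would also add resistance when that carbon pyramidalized. The forecaster judged the barrier from the balance of these effects. It expected the step to be strongly downhill because two strong new bonds would form at the cost of one alkyne pi bond and part of the diazo pi system. It thought conjugation of the new carbon-carbon double bond with the cyclopropyl group would add stability. It reasoned that the quaternary C9 would keep the release in check.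

Before any number can be trusted, its scale has to be fixed. Here energies are given in electronic energy at ωB97M-V/def2-TZVP//B3LYP-D3(BJ)/def2-SVP in the gas phase, unless something else is named, and a barrier is counted from the separated molecules. The calculation gives an 11.7 kcal/mol barrier in electronic energy above the separated molecules at ωB97M-V/def2-TZVP//B3LYP-D3(BJ)/def2-SVP in the gas phase. The blind forecast of 17.0 kcal/mol for the barrier in electronic energy above the separated molecules at ωB97M-V/def2-TZVP//B3LYP-D3(BJ)/def2-SVP in the gas phase lies 5.3 kcal/mol over the calculated value.

But is that bare number the one to quote? Zero-point energy is the vibrational energy that a molecule keeps even at absolute zero. Does that term matter here? The barrier becomes a 12.6 kcal/mol barrier in electronic energy with zero-point energy above the separated molecules at ωB97M-V/def2-TZVP//B3LYP-D3(BJ)/def2-SVP in the gas phase, and going from electronic energy to electronic energy with zero-point energy at B3LYP-D3(BJ)/def2-SVP in the gas phase moves the barrier, counted from the separated molecules, by 0.9 kcal/mol, which counts as about the same.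

The thermal correction comes next. Going from electronic energy to enthalpy at B3LYP-D3(BJ)/def2-SVP in the gas phase moves the barrier, counted from the separated molecules, by 0.4 kcal/mol, which counts as about the same. The value itself is a 12.1 kcal/mol barrier in enthalpy above the separated molecules at ωB97M-V/def2-TZVP//B3LYP-D3(BJ)/def2-SVP in the gas phase.

What happens at the next rung of the ladder? Going from electronic energy to free energy (harmonic, 1 atm) at B3LYP-D3(BJ)/def2-SVP in the gas phase raises the barrier, counted from the separated molecules, by 13.0 kcal/mol, and the barrier stands at a 24.7 kcal/mol barrier in free energy (harmonic, 1 atm) above the separated molecules at ωB97M-V/def2-TZVP//B3LYP-D3(BJ)/def2-SVP in the gas phase. Does the treatment of the low modes matter? The calculation arrives at a 25.6 kcal/mol barrier in free energy (low modes after Grimme, 1 atm) above the separated molecules at ωB97M-V/def2-TZVP//B3LYP-D3(BJ)/def2-SVP in the gas phase.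

The standard state is still open. For that choice the calculation has a 22.8 kcal/mol barrier in free energy (harmonic, 1 M) above the separated molecules at ωB97M-V/def2-TZVP//B3LYP-D3(BJ)/def2-SVP in the gas phase and a 23.7 kcal/mol barrier in free energy (low modes after Grimme, 1 M) above the separated molecules at ωB97M-V/def2-TZVP//B3LYP-D3(BJ)/def2-SVP in the gas phase.

A sceptic must also ask where the climb begins. From a second possible start the calculation has a 17.0 kcal/mol barrier in electronic energy above the complex of the two partners at ωB97M-V/def2-TZVP//B3LYP-D3(BJ)/def2-SVP in the gas phase. The same start on the standard-state scale gives a 19.2 kcal/mol barrier in free energy (harmonic, 1 M) above the complex of the two partners at ωB97M-V/def2-TZVP//B3LYP-D3(BJ)/def2-SVP in the gas phase. How far apart do the two starts lie? Counted from the complex of the two partners the barrier in electronic energy at B3LYP-D3(BJ)/def2-SVP in the gas phase is 6.8 kcal/mol higher than counted from the separated molecules. The depth of the complex is no sharp number here: in a double-zeta basis close partners borrow each other's basis functions, and that lowers both the complex and the transition state by a few kcal/mol against the separated molecules.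

Where does the step lead? The path ends in the ring `CC[C@]1(C)C=C(C2CC2)N=N1`. Across the path the calculation has a -54.8 kcal/mol reaction energy in electronic energy between the minima at the two ends of the path at ωB97M-V/def2-TZVP//B3LYP-D3(BJ)/def2-SVP in the gas phase. Beside it stands a -60.1 kcal/mol reaction energy in electronic energy between the separate, relaxed molecules of the two sides at ωB97M-V/def2-TZVP//B3LYP-D3(BJ)/def2-SVP in the gas phase. The blind forecast of -40.0 kcal/mol for the reaction energy in electronic energy between the separate, relaxed molecules of the two sides at ωB97M-V/def2-TZVP//B3LYP-D3(BJ)/def2-SVP in the gas phase lies 20.1 kcal/mol over the calculated value.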